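I read the drawing first. The reaction is `C1CC1[N+:7](=[CH2:2])[O-:6].COB(OC)[C:9]#[CH:1]>>COB(OC)[C:9]1=[CH:1][CH2:2][N:7](C2CC2)[O:6]1`. In the dipole, N7 sits between C2 and O6. N7 carries the cyclopropyl group. On the alkyne, C9 carries the dimethoxyboryl group and C1 carries a hydrogen. Two bonds form, C2-C1 and O6-C9, so a five-membered ring closes. The second member swaps one group and nothing else: its dipole is `[CH2:2]=[N+:7]([O-:6])c1ccccc1`, with phenyl on N7. So the change sits on N7. That atom forms no new bond, but it stands next to both C2 and O6, which do.

What should that swap do? From the structures, phenyl should conjugate with the carbon-nitrogen double bond and settle the dipole in the reactant. The forecaster reasoned that part of this delocalization would be lost at the transition state. It thought the phenyl group would also withdraw electron density from the nitrone and weaken its donation into the electron-poor alkyne. The forecaster expected the cyclopropyl group to donate and to reinforce that same interaction. The phenyl ring would also have to rotate as N7 pyramidalizes. The forecaster concluded that the cyclopropyl member should have the lower barrier and guessed how wide the gap would be.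

I need a convention for the energies: what follows is electronic energy at ωB97M-V/def2-TZVP on geometries from B3LYP-D3(BJ)/def2-SVP in the gas phase, with each barrier counted from the separated molecules, wherever nothing else is named. On the order of the two members, the blind forecast that the cyclopropyl member would have the lower barrier does not hold: the barrier in electronic energy above the separated molecules at ωB97M-V/def2-TZVP//B3LYP-D3(BJ)/def2-SVP in the gas phase for the cyclopropyl member, 8.6 kcal/mol, is higher than that for the phenyl member, 5.1 kcal/mol. The blind forecast of 2.5 kcal/mol for the gap by which the cyclopropyl member would lie below the other, both barriers taken in electronic energy above the separated molecules at ωB97M-V/def2-TZVP//B3LYP-D3(BJ)/def2-SVP in the gas phase, came out 6.0 kcal/mol too large. Setting the two members side by side, the barrier in electronic energy above the separated molecules at ωB97M-V/def2-TZVP//B3LYP-D3(BJ)/def2-SVP in the gas phase of the cyclopropyl member lies 3.5 kcal/mol above that of the phenyl member.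

Now the transition states. Each holds a ring of five reacting atoms. I take C2-C1 now, C2 being bonded to N7. C2-C1 at the transition state of the cyclopropyl member, 1.98 Å, is shorter than that bond at the transition state of the phenyl member, 2.04 Å. Then O6-C9, O6 being the other neighbour of N7. O6-C9 at the transition state of the cyclopropyl member, 2.43 Å, is longer than that bond at the transition state of the phenyl member, 2.39 Å.

How far has each bond come? I fix the meaning of the term: by bond order is meant the Wiberg bond order in the IAO basis, at B3LYP-D3(BJ)/def2-SVP. Across the pair, the two members are about the same in the share of its change in bond order that C2-C1 has made and the share of its change in bond order that O6-C9 has made, all at the transition state. I go through the members one at a time. At the transition state of the cyclopropyl member, C2-C1 is further along than O6-C9. The same question for the other member: at the transition state of the phenyl member, C2-C1 is further along than O6-C9.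

Where on the path do they stand? The transition state is early in both members.

Where does the step end? The reaction energy in electronic energy between the separate, relaxed molecules of the two sides at ωB97M-V/def2-TZVP//B3LYP-D3(BJ)/def2-SVP in the gas phase for the cyclopropyl member, -46.3 kcal/mol, is higher than that for the phenyl member, -48.8 kcal/mol.

I look at the barriers one more time, in a second reading. The barrier in electronic energy above the separated molecules at B3LYP-D3(BJ)/def2-SVP in the gas phase for the phenyl member, -1.8 kcal/mol, is lower than that for the cyclopropyl member, 1.4 kcal/mol.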